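Look at the two drawn molecules before anything else. To fix names, partner A is `[CH2:9]=[N+:5]([O-:2])CC(=O)OC`, which bears O2, N5 and C9, and partner B is `[CH2:6]=[CH:1]CC#N`, which bears C1 and C6. In partner A the nitrogen N5 carries a formal positive charge, is drawn with a double bond to the methylene carbon C9, and holds the negatively charged O2. Its third substituent is a methylene group that leads to a methyl ester. In partner B the double bond joins C1 and the methylene end C6, and C1 bears a methylene group that ends in a cyano group.

What has to happen? C9-C1 forms and O2-C6 forms, so a ring closes. The product `COC(=O)C[N:5]1[CH2:9][C@@H:1](CC#N)[CH2:6][O:2]1` is a five-membered ring in which C9-N5 drops to a single bond. Likewise C1-C6 drops to a single bond.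

What would you expect without a computer? The forecaster reasoned that the two new bonds would not grow evenly. It mistook the carbon end of partner A for the more nucleophilic terminus, which in a nitrone such as this is the oxygen, and it thought the substituted carbon of the alkene could take up partial positive or radical character more easily. The carbon-carbon bond was therefore expected to be further along at the saddle point, and the oxygen-carbon contact was expected to be clearly the longer one. For the barrier, the forecaster reasoned that a moderate enthalpic climb would be raised by the entropy cost of bringing two molecules together.

Now to the optimised saddle point, an endo arrangement in which the reacting atoms form a ring of five atoms. It has 2.12 Å for C9-C1 and 2.10 Å for O2-C6 at the transition state. For the carbon-carbon distance, the forecast of 2.20 Å for C9-C1 came out 0.08 Å too long, which counts as a hit. The forecast of 2.40 Å for O2-C6 came out 0.30 Å too long.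

How far has each bond come? A word on definitions: charges are IAO charges and bond orders are Wiberg bond orders in the IAO basis, at B3LYP-D3(BJ)/def2-SVP. In these terms, C9-C1 has covered 44% of the way to its product bond order at the transition state, and O2-C6 has covered 39% of the way to its product bond order. On the question of sequence, the blind forecast that C9-C1 would be further along than O2-C6 at the transition state stays open: the calculation does not settle it. Where between the two ends does this point lie? In the calculation, the transition state is central.

Only now the energies, and their convention is this: energies are given in free energy (low modes after Grimme, 1 M) at B3LYP-D3(BJ)/def2-TZVP//B3LYP-D3(BJ)/def2-SVP in the gas phase, unless something else is named, and a barrier is counted from the separated molecules. How high is the climb? The computed path crosses a barrier of 24.1 kcal/mol in free energy (low modes after Grimme, 1 M) above the separated molecules at B3LYP-D3(BJ)/def2-TZVP//B3LYP-D3(BJ)/def2-SVP in the gas phase. Against that value, the blind forecast of 25.0 kcal/mol for the barrier in free energy (low modes after Grimme, 1 M) above the separated molecules at B3LYP-D3(BJ)/def2-TZVP//B3LYP-D3(BJ)/def2-SVP in the gas phase came out 0.9 kcal/mol too high, which counts as a hit. And where does the step end? The ring closure comes with a -10.4 kcal/mol reaction energy in free energy (low modes after Grimme, 1 M) between the separate, relaxed molecules of the two sides at B3LYP-D3(BJ)/def2-TZVP//B3LYP-D3(BJ)/def2-SVP in the gas phase. With the geometries unchanged, a better level, ωB97M-V/def2-TZVP, gives this step a reaction energy of -20.0 kcal/mol in free energy.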